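`CC[C@@:7]1(c2c(F)c(F)c(F)c(F)c2F)[CH2:1][C:4](=O)[O:3]1`

The step as drawn, with an ethyl group and a pentafluorophenyl group on the reacting carbon C7, is `CC[C@@:7]1(c2c(F)c(F)c(F)c(F)c2F)[CH2:1][C:4](=O)[O:3]1>>CC[C:7](c1c(F)c(F)c(F)c(F)c1F)=[O:3].O=[C:4]=[CH2:1]`. As drawn, from left to right, this step is a [2+2] cycloreversion of a beta-lactone to a ketene and a carbonyl compound. The reactant is a four-membered ring of the atoms C7, C1, C4 and O3, with a stereocentre at C7. Besides its two ring neighbours, O3 and C1, the carbon C7 carries the two groups named above, and the six-membered carbon ring of the pentafluorophenyl group bears five fluorine atoms. C1 is a methylene carbon with two hydrogens, bonded to C7 and to C4. C4 is the carbonyl carbon of the lactone, with an exocyclic oxygen attached by a double bond and the ring oxygen O3 attached by a single bond, which makes up the cyclic ester linkage. Two bonds break, C1-C7 and O3-C4, and these two share no atom. The two remaining ring bonds each rise to a double bond: C7-O3 in one product and C1-C4 in the other. The ketone `CC[C:7](=[O:3])c1c(F)c(F)c(F)c(F)c1F` has C7 as its carbonyl carbon, now with three substituents, and the stereocentre of the reactant is gone. The ketene `[CH2:1]=[C:4]=O` has C1 as its methylene end and C4 as the carbon doubly bonded on both sides. Barriers are heights above the reactant at its lowest located minimum; the barriers told here are electronic energies, all at B3LYP-D3(BJ)/def2-SVP; nothing was optimised in a solvent model: the gas-phase geometries are kept, and the energy in such a model is computed on them as they are. For this step a barrier of 51.4 kcal/mol in a conductor-like polarizable continuum model of acetonitrile stands beside one of 51.8 kcal/mol in the SMD (solvation model based on density) continuum model of acetonitrile: a change of +0.4 kcal/mol. Across the 167 steps counted in this class, the shifts centre on a median of +0.5 kcal/mol, with eight of ten inside +0.3 kcal/mol to +0.8 kcal/mol; this step, itself counted, lies within that span. Turning to a further step of this class, the barrier in the conductor-like model of acetonitrile plus 0.5 kcal/mol serves as the estimate of the one in the SMD model of acetonitrile, plus or minus 0.3 kcal/mol, the span's greatest distance from the median; the margin tells how well the one model's barrier can stand in for the other's, nothing on either model's accuracy; more than half of the median shift is margin here (0.3 kcal/mol of 0.5 kcal/mol): the direction carries to a further step, the size much less so. Carried out on this step, the rule gives 51.4 kcal/mol plus 0.5 kcal/mol, that is 51.9 kcal/mol; computed in the SMD model of acetonitrile, the barrier is 51.8 kcal/mol; the gap, 0.1 kcal/mol, lies inside the margin; the barrier in the conductor-like model of acetonitrile, left as it is, lies 0.4 kcal/mol from the value computed in the SMD model of acetonitrile.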